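Bonds first, in this step: `Brc1ccc(C[C:2](Cn2ccnn2)=[O:3])cc1.[RuH:4]<-1<-2<-3<-4<-56(<-[NH:5](CC[O]6)C)<-[cH]6[cH]1[c]5(C(C)C)[cH]2[cH]3[c]46C>>Brc1ccc(C[C@H:2](Cn2ccnn2)[OH:3])cc1.[Ru:4]<-1<-2<-3<-4<-56([O]CC[N:5]6C)<-[c]6([cH]5[cH]1[c]4(C(C)C)[cH]2[cH]63)C`. By the drawing, C2-H4 and O3-H5 form, and Ru4-H4 and N5-H5 break. The step is a transfer of two hydrogens, one from ruthenium and one from nitrogen, to a carbonyl group. The substrate is a ketone, with C2 as its carbonyl carbon and O3 as its oxygen. One side of C2 carries a para-bromobenzyl group, and the other carries a methylene group that ends in a triazole ring, attached through a ring nitrogen. OrbMol v2 (a neural network potential) supplied the energies and coordinates. Now the metal. The ligands of Ru4 at the start include cymene and an amino alkoxide. The arene sits side-on on Ru4 and has an isopropyl group and a methyl group on it. Ru4 also holds H4 directly, while N5 sits on the metal and carries H5, a methyl group and the ethylene link to the alkoxide oxygen, which is bonded to Ru4 as well. In the end drawing, C2 is a stereocentre carrying a hydroxyl group, and N5 keeps its methyl group and its link to the oxygen, with H5 gone. The drawing leaves some things open. Do the two partners stay separate, or do they sit together as the hydrogens cross? The two drawn molecules make up a single complex at the start and at the end. No bond lengths are given for the start and the end, as too few were checked. How far has each hydrogen travelled at the transition state, and which one leads? Ru4-H4 measures 1.75 Å at the top of the barrier, and at the top of the barrier C2-H4 reads 1.47 Å. At the top of the barrier N5-H5 reads 1.03 Å, and O3-H5 is 1.76 Å at the top of the barrier. At this saddle point the hydride is in motion, and the proton stays on nitrogen. How do the atoms line up along each transfer? At the top of the barrier the angle Ru4-H4-C2 comes to 157°, and at the top of the barrier the angle N5-H5-O3 comes to 164°. What about the carbonyl group and the nitrogen on the metal? At the top of the barrier O3-C2 is 1.26 Å, and at the top of the barrier Ru4-N5 comes to 2.15 Å. Does the path pause between the two transfers? A stop on the way, at an ion pair in which only the hydride has moved, is not ruled out by this method, and it would mean a second saddle point. Now the energies. OrbMol v2 was fitted to ωB97M-V/def2-TZVPD; a small network trained at that level on similar steps corrected the electronic energies. Electronic energies contain no zero-point energy, and a hydrogen moves in this step. Counting starts at the first minimum, with gas-phase electronic energy. The step faces a barrier of 8.1 kcal/mol. One arrangement and conformer of the partners was followed, and a lower one may exist. The step ends 5.4 kcal/mol below its start.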